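The forecaster's first thought on seeing `c1ccc(-[c:5]2nc[cH:9][n:8][n:3]2)cc1.C1CC1[C:7]#[CH:1]>>c1ccc(-[c:5]2nc[cH:9][c:7](C3CC3)[cH:1]2)cc1.[N:8]#[N:3]` was that the rate should hang on carbon-carbon bond making. Partner A is `c1ccc(-[c:5]2nc[cH:9][n:8][n:3]2)cc1`, which bears N3, C5, N8 and C9, and partner B is `[CH:1]#[C:7]C1CC1`, which bears C1 and C7. As drawn, C5-C1 and C9-C7 form, C5-N3 and N8-C9 break, and N3 and N8 leave as dinitrogen. The forecaster reasoned that this loss would be driven hard by the new ring and by the stability of the departing molecule. The two carbon-nitrogen bonds should therefore stay essentially intact at the saddle point that governs the rate. The forecaster expected N8-C9 to remain close to its length in partner A and to stretch only slightly.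

C5 stands between N3 and the unlabelled ring nitrogen and bears the phenyl group. C7 bears the cyclopropyl group, and C1 is the terminal alkyne carbon. The forecaster judged C5 to be the most electrophilic end of the diene. It inferred that the cyclopropyl group would polarize the triple bond and make C1 the nucleophilic end. The forecaster expected C1 to pair with C5 and C5-C1 to be well advanced at the saddle point. The forecaster concluded that the transition state would be early, since neither carbon-nitrogen bond would be broken and the forming bonds would still be long. It also reasoned that the alkyne would be a poor dienophile and that entropy would be lost on the way up from the encounter complex.

As drawn, from left to right, this step is a Diels-Alder reaction of a triazine or pyridazine with an alkyne in which dinitrogen leaves in the same kinetic step. From the saddle point the path followed at this level leads down to the aromatic ring and N2 and passes the bicyclic adduct's geometry without stopping at a minimum.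

The optimised transition state has C5-C1 at 2.13 Å at the transition state. The forecast of 2.15 Å for C5-C1 came out 0.02 Å too long, which counts as a hit. The second carbon-carbon contact appears as C9-C7 at 2.14 Å. Turning to the ring of partner A, the structure of the reactants has N8-C9 at 1.33 Å at the reactant end of the path, and the saddle point has N8-C9 at 1.38 Å at the transition state. The forecast of 1.34 Å for N8-C9 came out 0.04 Å too short, which counts as a hit. The remaining ring bond runs from C5-N3 at 1.34 Å at the reactant end of the path to C5-N3 at 1.40 Å at the transition state.

How far has each bond come at this point? By bond order is meant the Wiberg bond order in the IAO basis, by charge the IAO charge, at B3LYP-D3(BJ)/def2-SVP. The bond order of C5-C1 at the transition state, 0.37, and that of C9-C7, 0.36, are about the same, and along the path C5-C1 and C9-C7 change together. For the carbon-carbon pair, C5-C1 has covered 27% of the way to its product bond order at the transition state, and C9-C7 has covered 26% of the way to its product bond order. On the carbon-nitrogen side, C5-N3 has covered 16% of the way to its product bond order, and N8-C9 has covered 16% of the way to its product bond order. The four forming and breaking bonds have made 21% of their change in bond order on average. The blind forecast that the transition state would be early holds: the transition state is early. The path runs in two stages through a single transition state, with no minimum between them.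

Now the energies. Barriers are counted from the complex of the two partners; unless something else is named they are given in free energy (harmonic, 1 M), in the gas phase, at M06-2X/def2-TZVP//B3LYP-D3(BJ)/def2-SVP. Between the frontier orbitals of the two molecules, the gap from the HOMO of partner B to the LUMO of partner A at B3LYP-D3(BJ)/def2-SVP, 4.7 eV, is smaller than the gap from the HOMO of partner A to the LUMO of partner B at B3LYP-D3(BJ)/def2-SVP, 7.3 eV. Reaching the geometry of the saddle point costs each partner energy, and the electronic distortion energy of partner B at B3LYP-D3(BJ)/def2-SVP in the gas phase, 13.9 kcal/mol, is smaller than that of partner A, 23.3 kcal/mol. The 23.3 kcal/mol of electronic energy to distort partner A, the 13.9 kcal/mol of electronic energy to distort partner B and the electronic interaction energy of -16.3 kcal/mol between them add up to the barrier of 20.9 kcal/mol in electronic energy above the separated molecules at B3LYP-D3(BJ)/def2-SVP in the gas phase. The path as a whole comes with a reaction energy in free energy (harmonic, 1 M) between the minima at the two ends of the path at M06-2X/def2-TZVP//B3LYP-D3(BJ)/def2-SVP in the gas phase that comes to -95.3 kcal/mol. For the climb itself, the calculation arrives at a barrier of 32.6 kcal/mol in free energy (harmonic, 1 M) above the complex of the two partners at M06-2X/def2-TZVP//B3LYP-D3(BJ)/def2-SVP in the gas phase. The blind forecast of 29.0 kcal/mol for the barrier in free energy (harmonic, 1 M) above the complex of the two partners at M06-2X/def2-TZVP//B3LYP-D3(BJ)/def2-SVP in the gas phase came out 3.6 kcal/mol too low.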